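Notes to self on the crotyl aryl ether `C/C=C/COc1ccc(CO)cc1` going to the dienone `C=C[C@H](C)[C@@H]1C=C(CO)C=CC1=O`. Start with what is drawn. The labelled reaction is `C/[CH:11]=[CH:5]/[CH2:10][O:8][c:2]1cc[c:7](CO)[cH:9][cH:1]1>>C[C@@H:11]([CH:5]=[CH2:10])[C@H:1]1[C:2](=[O:8])C=C[C:7](CO)=[CH:9]1`. O8 links the ring carbon C2 to the methylene C10. C10 is joined to C5, and C5 is double-bonded to C11, which carries a methyl group. On the ring, C1 is the neighbour of C2 and bears a hydrogen; C9 comes next, then C7, which bears the hydroxymethyl group and stands opposite C2 in the six-membered ring.

Reading reactant against product: C1-C11 forms and O8-C10 breaks. C2-O8 rises to a double bond, and so does C10-C5. C5-C11 drops to a single bond. C1 and C11 both become stereocentres in the product. The atoms O8, C2, C1, C11, C5 and C10 form the ring at the transition state, and its shape here is the boat. C9-C7 lies outside that ring.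

What would one expect from the structures alone? The forecaster reasoned that this is a pericyclic shift with a single transition state, so both bond changes should run in one continuous stage. It reasoned that the carbon-oxygen bond is polarised and weaker than the new carbon-carbon bond (a mistaken ranking, as the new bond in the dienone is the weaker of the two), and that the methyl-bearing C11 would delay closure. Cleavage of O8-C10 should therefore run ahead of formation of C1-C11. For the position of the transition state the guess was central. For the barrier, the forecaster argued that the ring has to give up its stabilisation, that the boat should cost extra over the chair through eclipsing and poorer orbital alignment, and that the methyl group on C11 should add a further penalty. The forecaster thought that the hydroxymethyl group on C7 would matter little either way.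

Now along the path. Conventions for everything below: the level is B3LYP-D3(BJ)/def2-SVP in the gas phase and the energies are given in electronic energy, unless something else is named; a barrier is counted from the minimum at the reactant end of the path; bond orders are Wiberg bond orders in the IAO basis.

The thing to watch is the pair of bonds at the two ends of the allyl unit, near the middle of the bond-changing stretch: 49% into the stretch of the path in which the bonds change, the electronic energy at B3LYP-D3(BJ)/def2-SVP in the gas phase stands at 35.3 kcal/mol above the minimum at the reactant end of the path; C1-C11 is 2.41 Å long (bond order 0.24), O8-C10 is 2.23 Å long (0.25). The location of the top of the path is the next question, and the transition state lies at 57% of the stretch of the path in which the bonds change. On that location, the blind forecast that the transition state would be central holds: judged by how far the bond changes have come, the transition state is central.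

At the saddle point itself, at the transition state, C1-C11 is less advanced than O8-C10. For the whole path the sequence can be followed through the two halfway marks: O8-C10 is half changed at 32% of the stretch of the path in which the bonds change, and C1-C11 is half changed at 68% of that stretch. As to the sequence, the blind forecast that O8-C10 would change before C1-C11 along the path holds: along the path C1-C11 lags behind O8-C10. The forecast that the path would run in one stage holds: along the path the bonds change in one stage.

How high is the top? The path's own level yields a barrier of 35.8 kcal/mol in electronic energy above the minimum at the reactant end of the path at B3LYP-D3(BJ)/def2-SVP in the gas phase. A single-point refinement on the same geometries comes to a barrier of 42.7 kcal/mol in electronic energy above the minimum at the reactant end of the path at ωB97M-V/def2-TZVP//B3LYP-D3(BJ)/def2-SVP in the gas phase. Regarding the height, the blind forecast of 37.0 kcal/mol for the barrier in electronic energy above the minimum at the reactant end of the path at B3LYP-D3(BJ)/def2-SVP in the gas phase came out 1.2 kcal/mol too high, which counts as a hit.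

Last, look at the product end, where C1 carries its new substituent and O8 belongs to the carbonyl group: 99% into the stretch of the path in which the bonds change, the electronic energy at B3LYP-D3(BJ)/def2-SVP in the gas phase stands at 24.6 kcal/mol above the minimum at the reactant end of the path; C1-C11 is 1.68 Å long (bond order 0.85), O8-C10 is 2.68 Å long (0.02).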